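`C[C:4]#[N+:6][O-:2].O=C1CC[CH:5]=[C:8]1Br`

Two bonds have to be made here: C4-C8 forms and O2-C5 forms, and in the same step C4-N6 drops from a triple to a double bond and C8-C5 drops to a single bond. No bond breaks outright. The full labelled scheme is `C[C:4]#[N+:6][O-:2].O=C1CC[CH:5]=[C:8]1Br>>C[C:4]1=[N:6][O:2][C@@H:5]2CCC(=O)[C@:8]12Br`.

The first partner is a small one, `C[C:4]#[N+:6][O-:2]`. Its chain runs from a methyl group to C4, then to N6, then to O2. As drawn, N6 carries a positive charge and O2 a negative one, and the molecule as a whole is neutral. C4 bears the methyl group and nothing else besides N6.

The second partner, `O=C1CC[CH:5]=[C:8]1Br`, is a ketone in a five-membered ring, with one double bond in that ring. C8 is one end of the double bond. It carries a bromine atom and is joined directly to the ketone carbon. C5 is the other end. It carries one hydrogen and is joined to a ring methylene group, and a second methylene group links that one to the ketone carbon.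

The reacting atoms C4, N6, O2, C5 and C8 form a ring of five atoms at the transition state.

The product is `C[C:4]1=[N:6][O:2][C@@H:5]2CCC(=O)[C@:8]12Br`, which has two five-membered rings sharing the atoms C5 and C8. One is the old carbocycle, still holding the ketone and both methylene groups. The other is new and holds C4, N6, O2, C5 and C8, with the oxygen and nitrogen side by side. The methyl group stays on C4, which is now double-bonded to N6. The bromine stays on C8, which now has four non-hydrogen neighbours: bromine, the ketone carbon, C4 and C5. The hydrogen stays on C5, which now also carries O2.

A card of this reaction's class is counted over 34 reactions that we have computed ourselves, each with a path that joins its two ends; each is, as drawn, a 1,3-dipolar cycloaddition of a nitrile oxide to an alkene; all of them pair a nitrile oxide with a cyclic enone, and have 10 to 12 non-hydrogen atoms in all. At ωB97M-V/def2-TZVP//B3LYP-D3(BJ)/def2-SVP in the gas phase, all energies are electronic; a barrier counts from the separated molecules. From 8.8 kcal/mol to 15.0 kcal/mol run the middle eight tenths of the card's barriers; the median of all is 12.2 kcal/mol. As an estimate for a member left out, the median of the others has a mean absolute error of 2.3 kcal/mol; for 41% of the members it lies within two kcal/mol. The card's estimate for this reaction, made without it, comes to 12.3 kcal/mol. The barrier from the calculation itself is 9.9 kcal/mol. Against the card's middle eight tenths this barrier lies inside the span. The estimate came out 2.4 kcal/mol too high, a miss about as large as the card's mean error of 2.3 kcal/mol. At the saddle point, for C4-C8 the card's middle eight tenths run from 2.11 Å to 2.26 Å, the card's estimate is 2.21 Å, the calculated length 2.21 Å; for O2-C5 the card's middle eight tenths run from 2.16 Å to 2.56 Å, the card's estimate is 2.31 Å, the calculated length 2.12 Å. As judged by how far its bonds have changed, the saddle point is early.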